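Start with what is drawn. The reactant `CCOC(=O)[C@H:9]([CH2:3][CH:2]=[CH2:5])[CH:1]=[CH2:4]` has a saturated carbon, C9, that carries three carbon groups: the ethyl ester group, a vinyl group made of C1 and C4, and an allyl group made of C3, C2 and C5. The product `CCOC(=O)/[CH:9]=[CH:1]/[CH2:4][CH2:5][CH:2]=[CH2:3]` has the same atoms joined differently, and the ester group now sits on a carbon of a double bond. To get there, C3-C9 breaks and C5-C4 forms. C9-C1 rises to a double bond, and C1-C4 drops to a single bond. On the allyl side C2-C3 rises to a double bond, and C5-C2 drops to a single bond. The reacting atoms form a ring of six atoms at the transition state, and its shape is a chair, with the ester carbonyl group s-cis to the forming C9-C1 double bond.

What would one expect from the structures alone? The forecaster reasoned that the plain, unsubstituted rearrangement of this kind sets the scale for the barrier. It reasoned that the ester group on C9 should steady partial radical character there as C3-C9 stretches, and that the growing conjugation with the new double bond should help as well. The barrier was therefore expected somewhat below that of the parent case. The forecaster thought that the ester group helps most when the breaking bond is stretched, so it expected C3-C9 to change before C5-C4. The forecaster judged the driving force to be real but not extreme, so the transition state should lie midway between the two ends. It expected one transition state with no intermediate, so the path should run in one stage.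

Now to the path itself. Two conventions are needed: what follows is electronic energy at B3LYP-D3(BJ)/def2-SVP in the gas phase wherever nothing else is named, with each barrier counted from the minimum at the reactant end of the path, and by bond order is meant the Wiberg bond order in the IAO basis, by charge the IAO charge.

Near the reactant end the thing to look at is the gap between the two terminal carbons, C5 and C4, set against the bond at C9. In the calculation, at 4% of the stretch of the path in which the bonds change the electronic energy at B3LYP-D3(BJ)/def2-SVP in the gas phase is 9.5 kcal/mol above the minimum at the reactant end of the path, with C5-C4 at 2.61 Å (bond order 0.06), C3-C9 at 1.63 Å (0.89).

Next, look at the same two distances close to the top of the climb. There, at 49% of that stretch the energy is 26.8 kcal/mol, with C5-C4 at 2.17 Å (bond order 0.42), C3-C9 at 2.14 Å (0.41).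

How high is the top? The path's own level yields a barrier of 26.9 kcal/mol in electronic energy above the minimum at the reactant end of the path at B3LYP-D3(BJ)/def2-SVP in the gas phase. A single-point energy on the same geometry comes out as a barrier of 34.1 kcal/mol in electronic energy above the minimum at the reactant end of the path at ωB97M-V/def2-TZVP//B3LYP-D3(BJ)/def2-SVP in the gas phase. On the height of the climb, the blind forecast of 30.0 kcal/mol for the barrier in electronic energy above the minimum at the reactant end of the path at B3LYP-D3(BJ)/def2-SVP in the gas phase lies 3.1 kcal/mol over the calculated value.

Where does the top lie between the two ends? The blind forecast that the transition state would be central holds: judged by how far the bond changes have come, the transition state is central.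

Do the two bonds change one after the other? As to the sequence, the forecast that C3-C9 would change before C5-C4 along the path has the numbers leaning for it: the bond orders put C3-C9 ahead, though the lead is not wide enough on every measure for a firm call.

That leaves the overall shape of the path. The forecast that the path would run in one stage holds: the path runs in one stage.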